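Look at the groups on the reacting atoms, as drawn here: `CC(=O)c1ccc([C:3](/[CH:9]=[CH:8]\[O:5][C:4](C)=O)=[O:2])cc1>>CC(=O)c1ccc(/[C:3](=[CH:9]/[CH:8]=[O:5])[O:2][C:4](C)=O)cc1`. As drawn, from left to right, this step is a 1,5-shift of an acyl group between the two oxygens of an enol ester of a 1,3-dicarbonyl compound.

Take the left-hand molecule from one end to the other. What do you find at C3? It is a ketone carbon: it carries O2 as its carbonyl oxygen and, on one side, a benzene ring with a second acetyl group in the para position, drawn unchanged on the right. On its other side C3 is joined to C9, a vinyl carbon with one hydrogen. C9 is double-bonded to C8, which also has one hydrogen, and C8 carries O5. You can read this double bond as cis: O5 and C3 stand on the same side of C9-C8. And O5? It is the single-bonded oxygen of an ester, linking C8 to C4. C4 is the acyl carbon, and on both sides of the reaction it keeps its methyl group and its own carbonyl oxygen.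

Which bonds change? The acyl carbon C4 changes partners: O5-C4 breaks and O2-C4 forms. Along the chain between the two oxygens, O2-C3 drops to a single bond, C3-C9 rises to a double bond, C9-C8 drops to a single bond, and C8-O5 rises to a double bond.

What is new on the right? C3 now bears O2 as an ester oxygen, so the ketone is gone and the enol ester stands next to the ring. C8 and O5 form an aldehyde group, and O2 and C8 stand cis across C3-C9.

The geometries come from B3LYP-D3(BJ)/def2-SVP; the barriers, electronic energies in the gas phase, count from the reactant at its lowest located minimum. This step's barrier reads 18.6 kcal/mol at M06-2X/def2-TZVP and 16.7 kcal/mol at ωB97M-V/def2-TZVP, a move by -1.9 kcal/mol. Its class, 160 steps computed alike, has a median of -2.1 kcal/mol for that change, with eight of ten from -2.6 kcal/mol to -1.7 kcal/mol: this step lies inside that span. In eight of ten or more of these steps the class's median, added to the barrier at M06-2X/def2-TZVP, gave the barrier at ωB97M-V/def2-TZVP to within 0.5 kcal/mol: on a next step of the class computed alike allow for that much. This step's own sum, 16.5 kcal/mol, misses its barrier at ωB97M-V/def2-TZVP by 0.2 kcal/mol: within the allowance.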